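`[BH3-:7][NH3+:8].COC[C:2](c1ccncc1)=[O:1]>>[BH2:7][NH2:8].COC[C@@H:2](c1ccncc1)[OH:1]`

`[BH3-:7][NH3+:8].COC[C:2](c1ccc(C#N)cc1)=[O:1]>>[BH2:7][NH2:8].COC[C@H:2](c1ccc(C#N)cc1)[OH:1]`

Taken from left to right as drawn, the one reaction is a transfer of two hydrogens from an amine borane to a carbonyl group and so is the other.

Both left-hand sides hold the same amine borane, with H7 on B7 and H8 on N8, and a ketone whose carbonyl carbon C2 is double-bonded to O1 and carries a methoxymethyl group. B7 bears a formal negative charge and N8 a formal positive one. Both right-hand sides hold the same uncharged boron-nitrogen molecule, in which B7 and N8 each carry two hydrogens, and a secondary alcohol with the former H7 on C2 and the former H8 on O1. C2 is drawn there as a stereocentre. Two bonds form, H8-O1 and H7-C2, and two break, H8-N8 and B7-H7; C2-O1 drops to a single bond. The 4-pyridyl member and the 4-cyanophenyl member differ in one group, the ring on C2. In the 4-pyridyl member this group is a six-membered ring with one ring nitrogen; in the 4-cyanophenyl member it is a six-membered carbon ring bearing a cyano group. Each ring is bonded through a ring carbon directly to C2, on the left-hand side and on the right-hand side alike: the group stands on an atom whose bonds change. The ring nitrogen of the 4-pyridyl member occupies the ring position opposite that carbon, and the cyano group of the 4-cyanophenyl member is attached at that same position; both stand further off from C2.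

Both reaction energies are defined alike: the difference between the separate, relaxed molecules of the two sides, with the left-hand side subtracted; lower means further towards the negative; at 1.0 kcal/mol or less apart, two reaction energies are too close to call; gas phase and electronic energy are common to the four reaction energies; the four numbers rest on the structures optimised at B3LYP-D3(BJ)/def2-SVP.

At B3LYP/def2-SVP the reaction energy of the 4-pyridyl member is -22.3 kcal/mol and that of the 4-cyanophenyl member -20.2 kcal/mol: a difference of 2.1 kcal/mol, and the 4-pyridyl member lies lower.

The 4-pyridyl member's reaction energy at B3LYP-D3(BJ)/def2-SVP amounts to -21.5 kcal/mol, the 4-cyanophenyl member's to -19.8 kcal/mol, so that the 4-pyridyl member lies 1.7 kcal/mol lower.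

On paper, the 4-cyanophenyl member's reaction forwards and the 4-pyridyl member's backwards add up to an exchange, whose energy is the 4-cyanophenyl member's reaction energy less the 4-pyridyl member's.

Putting B3LYP-D3(BJ)/def2-SVP in place of B3LYP/def2-SVP shifts the 4-pyridyl member's reaction energy by +0.8 kcal/mol and the 4-cyanophenyl member's by +0.4 kcal/mol; the difference was +2.1 kcal/mol and becomes +1.7 kcal/mol: a change of 0.4 kcal/mol.

For this class the count runs over 271 pairs, which draw on 249 reactions: signs aside, the median is 0.5 kcal/mol for a reaction energy's shift and 0.3 kcal/mol for a difference's change, and 0.6 kcal/mol bounds the change in eight pairs out of ten; of 202 pairs with a lower member at B3LYP/def2-SVP, that member is still the lower at B3LYP-D3(BJ)/def2-SVP in 187, the other one in none, and the call is too close in 15; this pair was itself counted.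

On a further pair from this class, no correction is applied: the difference at B3LYP/def2-SVP is taken over at B3LYP-D3(BJ)/def2-SVP, and eight times out of ten that misses by 0.6 kcal/mol or less; the ranking is kept in 187 of 202 ranked pairs; one reaction energy alone shifts by 0.5 kcal/mol in the median, more than the 0.3 kcal/mol of a difference but short of double; agreement between the two settings is counted; the accuracy of either level is a separate matter.

Held against that rule, this pair's difference changes by 0.4 kcal/mol, within the rule's 0.6 kcal/mol; at B3LYP/def2-SVP as at B3LYP-D3(BJ)/def2-SVP, the lower reaction energy belongs to the 4-pyridyl member.

How often such an estimate holds was counted on some computed cases of the class; for further cases it may hold less often.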